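`[N-:5]=[N+:9]=[O:8].COC(OC)/[CH:6]=[CH:7]/C`

The new bonds O8-C7 and N5-C6 have to form in `[N-:5]=[N+:9]=[O:8].COC(OC)/[CH:6]=[CH:7]/C>>COC(OC)[C@@H:6]1[N:5]=[N:9][O:8][C@H:7]1C`. O8-N9 drops to a single bond, and C7-C6 drops to a single bond. The two reactants become one molecule.

As drawn, from left to right, this step is a 1,3-dipolar cycloaddition of nitrous oxide to an alkene.

In the nitrous oxide, N9 stands in the middle with a formal positive charge and is double-bonded to both ends: N5, with a formal negative charge, and O8, with none. In the alkene, C6 and C7 share the double bond, drawn trans. C7 carries the methyl group, and C6 carries the carbon with the two methoxy groups. In the product, N5 is bonded to C6 and N9, O8 is bonded to C7 and N9, and the formal charges are gone. The ring drawn there holds five atoms: N5, N9, O8, C7 and C6.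

The drawn structures leave three things open: the height of the barrier, the place of the transition state along the path, and the energy between the two ends. Those come from the calculation, and two conventions apply to them. Unless the sentence names something else, read every energy as electronic energy at B3LYP-D3(BJ)/def2-SVP in the gas phase and every barrier as measured from the complex of the two partners. The bond orders are of Wiberg's kind, in the IAO basis and the charges are IAO charges.

How far apart do O8 and C7 stand, and N5 and C6, near the start of the stretch? 3% of the way along the stretch of the path in which the bonds change, the electronic energy at B3LYP-D3(BJ)/def2-SVP in the gas phase lies 15.6 kcal/mol above the complex of the two partners; O8-C7 measures 2.46 Å (bond order 0.05), N5-C6 measures 2.44 Å (0.06).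

How high is the barrier to reaching the ring? The calculation gives a barrier of 27.4 kcal/mol at B3LYP-D3(BJ)/def2-SVP in the gas phase, in electronic energy, above the complex of the two partners. Beside it stands a barrier of 31.2 kcal/mol at ωB97M-V/def2-TZVP//B3LYP-D3(BJ)/def2-SVP in the gas phase, in electronic energy, above the complex of the two partners.

Where on the path does the transition state lie? The transition state is reached at 45% of the stretch of the path in which the bonds change. Judged by how far the bond changes have come, the transition state is early. Along the path the bonds change in one stage.

What do O8-C7 and N5-C6 measure at that point? 45% of the way along the stretch of the path in which the bonds change, the electronic energy at B3LYP-D3(BJ)/def2-SVP in the gas phase lies 27.4 kcal/mol above the complex of the two partners; O8-C7 measures 2.10 Å (bond order 0.32), N5-C6 measures 2.02 Å (0.43).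

The atoms to watch stay O8 and C7, and N5 and C6.

What do O8-C7 and N5-C6 measure close to the far side of the stretch? 97% of the way along that stretch, the energy lies at 1.9 kcal/mol; O8-C7 measures 1.58 Å (bond order 0.82), N5-C6 measures 1.55 Å (0.93).

At 97% of that stretch the path is not yet at its end: the energy there lies 5.2 kcal/mol above the minimum at the product end of the path. The calculation finds a reaction energy of -3.3 kcal/mol at B3LYP-D3(BJ)/def2-SVP in the gas phase, in electronic energy, between the minima at the two ends of the path.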